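The hydroxymethyl member is drawn as `OC[C:5](/[CH:7]=[CH:6]\[CH:9]=[CH2:4])=[CH2:1]>>OC[C:5]1=[CH:7][CH:6]=[CH:9][CH2:4][CH2:1]1`, and the 2-furyl member as `c1coc([C:5](/[CH:7]=[CH:6]\[CH:9]=[CH2:4])=[CH2:1])c1>>c1coc([C:5]2=[CH:7][CH:6]=[CH:9][CH2:4][CH2:1]2)c1`. The pair shown is made of two reactions of a single class: each time, from left to right as drawn, a 6 pi electrocyclic ring closure. Both members share one carbon skeleton and one change of bonds. On the left-hand side of each reaction stands an open chain of six carbon atoms in the sequence C1, C5, C7, C6, C9, C4, with methylene ends at C1 and C4 and with double bonds between C1 and C5, between C7 and C6, and between C9 and C4. The right-hand side of each reaction is a molecule with a six-membered carbon ring. Its new bond is C4-C1, which forms between the two methylene ends and closes the ring. C5-C1, C6-C7 and C4-C9 each drop to a single bond, while C7-C5 and C9-C6 each rise to a double bond. The one group changed from one member to the other stands on C5: a hydroxymethyl group in the hydroxymethyl member, and in the 2-furyl member a 2-furyl group, bound through the ring carbon next to the ring oxygen. On both sides this group sits directly on an atom whose bonds change: C5 is an inner chain atom double-bonded to C1 on the left-hand side and a ring atom double-bonded to C7 on the right-hand side. The level B3LYP-D3(BJ)/def2-SVP and the gas phase are common to the four reaction energies; lower means further towards the negative; at 1.0 kcal/mol or less apart, two reaction energies are too close to call; either member's reaction energy is a difference between the reactant and the product, each at its lowest located minimum: right-hand side less left-hand side; reactants and products keep the structures optimised at B3LYP-D3(BJ)/def2-SVP, where their harmonic frequencies are computed as well; in the zero-point-corrected energy each molecule's electronic energy is raised by the zero-point energy of its harmonic vibrations. The hydroxymethyl member has a reaction energy of -20.1 kcal/mol in electronic energy, the 2-furyl member one of -23.1 kcal/mol; the 2-furyl member's reaction energy is the lower of the two, by 3.0 kcal/mol. For the reaction energy in the zero-point-corrected energy the calculation returns -18.5 kcal/mol for the hydroxymethyl member and -21.0 kcal/mol for the 2-furyl member; the difference comes to 2.5 kcal/mol, and the lower value belongs to the 2-furyl member. The difference, the 2-furyl member's reaction energy less the hydroxymethyl member's, is itself a reaction energy: that of a formal exchange, the 2-furyl member's reaction run forwards and the hydroxymethyl member's run backwards. Between electronic energy and the zero-point-corrected energy the shifts in reaction energy are +1.6 kcal/mol for the hydroxymethyl member, +2.1 kcal/mol for the 2-furyl member; the difference was -3.0 kcal/mol and becomes -2.5 kcal/mol: a change of 0.5 kcal/mol. In this class, where 146 pairs of 97 reactions are counted, this change of the kind of energy shifts a reaction energy by 2.0 kcal/mol and the difference within a pair by 0.1 kcal/mol, median sizes; in eight pairs out of ten the difference changes by at most 0.4 kcal/mol; for the 101 pairs that can be ranked in electronic energy, the ranking in the zero-point-corrected energy is the same in 90, reversed in none and too close to call in 11; the pairs counted for the class include this pair. For a pair of the class that was not counted, the difference in electronic energy is kept as the estimate in the zero-point-corrected energy, with 0.4 kcal/mol either way covering eight cases out of ten; the ranking is kept in 90 of 101 ranked pairs; a difference changes by 0.1 kcal/mol in the median, a reaction energy on its own shifts by 2.0 kcal/mol: at least twice as much; whether the harmonic treatment is right in itself, these counts do not say. Held against that rule, this pair's difference changes by 0.5 kcal/mol, outside the rule's 0.4 kcal/mol; in electronic energy as in the zero-point-corrected energy, the lower reaction energy belongs to the 2-furyl member.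

How often such an estimate holds was counted on some computed cases of the class; for further cases it may hold less often.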